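`C=[CH:6][CH:2]([OH:7])[NH2:9].O=[C:3]=[NH:4]`

C2 carries a hydroxyl group through O7, an amino group through N9 and a vinyl group through C6, along with one hydrogen. The vinyl group is joined to C2 by its inner carbon, C6. H7 is the hydroxyl hydrogen on O7. In the other molecule C3 stands between two heteroatoms: it is doubly bonded to N4, which carries a hydrogen, and doubly bonded to an unlabelled oxygen. The step as drawn is `C=[CH:6][CH:2]([OH:7])[NH2:9].O=[C:3]=[NH:4]>>[O:7]=[CH:2][NH2:9].C=[CH:6][C:3](=O)[NH2:4]`. Two bonds form, C6-C3 and H7-N4, and two break, C2-C6 and O7-H7. C2-O7 rises to a double bond and N4-C3 drops to a single bond. At the transition state six of the seven named atoms form a ring, made up of O7, C2, C6, C3, N4 and H7, and C2-N9 lies outside it.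

From these structures the forecaster reasoned that the amino group on C2 would weaken C2-C6 as the new carbonyl formed. It thought that C3 would readily accept C6 as a strong electrophile. The forecaster argued that moving a carbon fragment through such a ring would need considerable geometric reorganisation. It expected the barrier to stand above that of a hydride transfer of the same topology, since a carbon-carbon single bond would have to break in part. The forecaster expected C6-C3 to form ahead of the cleavage of C2-C6, because the attack on C3 could develop before the carbon-carbon bond gave way. The forecaster reasoned that C2 would release C6 only once C6 had found its new partner. The saddle point should lie roughly midway in overall progress. The forecaster concluded that the descent behind the saddle would still have to complete the cleavage of C2-C6, which would give the path two stages.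

The path itself can now be followed. What follows is electronic energy at B3LYP-D3(BJ)/def2-SVP in the gas phase wherever nothing else is named, with each barrier counted from the complex of the two partners. Charges are IAO charges and bond orders are Wiberg bond orders in the IAO basis.

Where on the path does the saddle point lie? The transition state lies at 52% of the stretch of the path in which the bonds change. The four bonds that are made or lost are the ones to read there. At 52% of the stretch of the path in which the bonds change the electronic energy at B3LYP-D3(BJ)/def2-SVP in the gas phase is 42.4 kcal/mol above the complex of the two partners, with C6-C3 at 1.73 Å (bond order 0.62), H7-N4 at 1.55 Å (0.25), C2-C6 at 1.80 Å (0.62), O7-H7 at 1.04 Å (0.62). How do these bonds compare at this geometry? At the transition state, C6-C3 is further along than C2-C6, and at the transition state, H7-N4 and O7-H7 are about equally far along.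

The climb to this saddle point comes out as a barrier of 42.4 kcal/mol in electronic energy above the complex of the two partners at B3LYP-D3(BJ)/def2-SVP in the gas phase. Beside it stands a barrier of 51.0 kcal/mol in electronic energy above the complex of the two partners at ωB97M-V/def2-TZVP//B3LYP-D3(BJ)/def2-SVP in the gas phase. The blind forecast of 33.0 kcal/mol for the barrier in electronic energy above the complex of the two partners at B3LYP-D3(BJ)/def2-SVP in the gas phase was 9.4 kcal/mol too low. As for its position, the blind forecast that the transition state would be central does not hold: judged by how far the bond changes have come, the transition state is early.

Do the bonds change together or one after the other? The two bonds at the migrating carbon C6 are the place to begin. C6-C3 is half changed at 44% of the stretch of the path in which the bonds change, and C2-C6 is half changed at 60% of that stretch. The blind forecast that C6-C3 would change before C2-C6 along the path holds: along the path C6-C3 changes before C2-C6. The two bonds at H7 are the next to ask about. Along the path C6-C3 changes before H7-N4, and along the path H7-N4 and O7-H7 change together. The path as a whole remains to be described: the blind forecast that the path would run in two stages does not hold: the path has a single stage.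

Past the saddle point, the same four bonds are the ones to read again. At 96% of the stretch of the path in which the bonds change the electronic energy at B3LYP-D3(BJ)/def2-SVP in the gas phase is 0.4 kcal/mol above the complex of the two partners, with C6-C3 at 1.51 Å (bond order 0.96), H7-N4 at 1.03 Å (0.81), C2-C6 at 2.24 Å (0.09), O7-H7 at 1.67 Å (0.09). The point at 96% of that stretch is not the path's end: its energy stands 28.2 kcal/mol above the minimum at the product end of the path. The step as a whole carries a -27.8 kcal/mol reaction energy in electronic energy between the minima at the two ends of the path at B3LYP-D3(BJ)/def2-SVP in the gas phase.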